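Both reactions start from the same kind of ring: six atoms, one of them sulfur, with a carbon carrying two methyl groups right next to the sulfur. The parent is `C[C:8]1(C)[CH:3]=[CH:2][CH:4]=[CH:6][S:9]1`. Its ring opens at S9-C8, the bond that breaks, and the open chain `C[C:8](C)=[CH:3]/[CH:2]=[CH:4]\[CH:6]=[S:9]` comes out of it. Reading the two drawings side by side, C8-C3, C2-C4 and S9-C6 each rise to a double bond, while C3-C2 and C4-C6 each drop to a single bond. The same bonds change in the second reaction, where `C[C:8]1(C)[S:9][CH:6]=[CH:4][CH:2]=[C:3]1C(=O)C(F)(F)F` opens to `C[C:8](C)=[C:3](C(=O)C(F)(F)F)/[CH:2]=[CH:4]\[CH:6]=[S:9]`.

Here is the one change: the hydrogen on C3 is replaced by a trifluoroacetyl group. C3 stands directly beside C8, the carbon that gives up its bond to sulfur. The group therefore sits on the neighbour of an atom that loses a bond. What does that one substitution do to the barrier? How does the breaking bond look at each transition state? And where does each reaction end up?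

For the energies, the setting, unless another is named: electronic energy, ωB97M-V/def2-TZVP//B3LYP-D3(BJ)/def2-SVP, the gas phase; a barrier is measured from the reactant at its lowest located minimum. On the barrier itself, from the hydrogen member to the trifluoroacetyl member the barrier in electronic energy above the reactant at its lowest located minimum at ωB97M-V/def2-TZVP//B3LYP-D3(BJ)/def2-SVP in the gas phase goes down by 1.6 kcal/mol, from 30.9 kcal/mol to 29.3 kcal/mol. The method behind the geometries has its own pair of barriers, and there the barrier in electronic energy above the reactant at its lowest located minimum at B3LYP-D3(BJ)/def2-SVP in the gas phase for the hydrogen member, 22.6 kcal/mol, and that for the trifluoroacetyl member, 23.2 kcal/mol, are about the same.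

Now the transition states. The bond to ask about is S9-C8, the one next to the new group. How far apart have S9 and C8 moved at the saddle point of each member? S9-C8 at the transition state of the trifluoroacetyl member, 2.81 Å, is longer than that bond at the transition state of the hydrogen member, 2.65 Å. Distance is one measure of a breaking bond, and there is a second. Bond orders are Wiberg bond orders in the IAO basis, at B3LYP-D3(BJ)/def2-SVP. By that second measure, the share of its change in bond order that S9-C8 has made at the transition state of the hydrogen member, 74%, is smaller than that at the transition state of the trifluoroacetyl member, 84%, and the transition state is late in both members.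

Where does the step end? The open chain is the finish in both reactions, and the ring is the start. The reaction energy in electronic energy between the reactant and the product, each at its lowest located minimum at ωB97M-V/def2-TZVP//B3LYP-D3(BJ)/def2-SVP in the gas phase for the hydrogen member, 17.2 kcal/mol, is lower than that for the trifluoroacetyl member, 22.3 kcal/mol.

Does the barrier go along with the S9-C8 distance at the transition state?

In this pair the lower barrier in electronic energy above the reactant at its lowest located minimum at ωB97M-V/def2-TZVP//B3LYP-D3(BJ)/def2-SVP in the gas phase goes with the longer S9-C8 distance at the transition state.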